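Two six-membered carbon rings meet at a single bond in compound P, `c1(=O)n(nnc2c[c:4]([c:8](-[c:10]3[c:3]([cH:7]c4c([cH:6]3)c(C(=O)NC)c(-c3ccc(cc3)F)o4)[N:9]([CH3:1])S(=O)(C)=O)[cH:5]c21)[CH3:11])Cc1ccc(cc1)F`: one belongs to a benzofuran, the other to a benzotriazinone, and you find the link at C10-C8. Now look at compound Q, `C(c1ccccc1)N[c:15]1n2c(ccc(c2)C)[n:19][c:17]1-[c:18]1[cH:16]ccc[c:14]1[CH3:13]`, where a benzene ring hangs through C18-C17 from a five-membered ring, and that five-membered ring shares an edge with a six-membered ring.

The step, each time, is a biaryl-type turn through the plane. In both drawings, one partner at the moving bond is a six-membered carbon ring carrying a methyl group beside the axis, and the other partner carries a nitrogen substituent beside it. They part ways in that second partner: you see a six-membered ring in compound P and a five-membered ring with a ring nitrogen beside the axis in compound Q. Behind energies and coordinates stands the neural network potential OrbMol v2.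

Take compound P first. What flanks its axis? Around C10-C8 of compound P, C4 bears a methyl group, C5 bears a hydrogen, C3 bears a nitrogen substituent and C6 bears a hydrogen. Who meets whom on the way through? At the saddle point C3 of compound P faces C5 and C6 faces C4. How far does the ring travel? The twist of one ring against the other of compound P moves from about 65° through 1° at the transition state to about 60°. The dihedral angle C3-C10-C8-C4 of compound P is -179° at the transition state. What do the contacts look like at the top? At the transition state, where C3 of compound P meets C5, N9···H5 is down to 2.00 Å. At the transition state, where C6 of compound P meets C4, H6···H11 is down to 1.87 Å. And the skeleton? At the transition state the angle C3-C10-C8 of compound P comes to 125°; it is 120° at the start and 119° at the end. C10-C8 of compound P moves from 1.49 Å through 1.52 Å at the saddle to 1.49 Å. A turn about C3-N9 of compound P comes with the motion. Counting starts at the starting form, with gas-phase electronic energy. You are looking at a 16.1 kcal/mol barrier for compound P and 14.8 kcal/mol for the reverse step of compound P. One starting conformer of each molecule was followed. The end of compound P lies 1.3 kcal/mol above the start.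

Now turn to compound Q. What flanks this bond? Next to the axis of compound Q, C16 bears a hydrogen, C14 bears a methyl group, N19 is bare and C15 bears a nitrogen substituent. Which atoms pass each other? Going through the plane brings C14 of compound Q past N19 and C16 past C15. How far does this ring travel? The angle between the two ring planes of compound Q moves from about 50° through 1° in the transition state to about 65°. At the transition state, where C14 of compound Q meets N19, H13···N19 is down to 2.53 Å. What does the climb cost? You pay a 5.5 kcal/mol barrier for compound Q. The end of compound Q lies 1.8 kcal/mol above the start.

Set the two climbs side by side. From compound Q to compound P the barrier goes up by 10.6 kcal/mol. Then look away from the moving bonds: compound P carries two fluorine-bearing benzene rings, and compound Q carries a benzyl group on its amine nitrogen and a methyl group on its fused six-membered ring. The molecules differ in more than the groups next to the axis. Keep the paths in mind as well. A single transition state was computed for each molecule, and more may exist. Last, you can ask where the energies come from. The potential was trained to match ωB97M-V with def2-TZVPD.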